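Start with the partners as drawn. `[O-:9][N+:5]#[C:7]Br` is a chain of C7, N5 and O9, with bromine on C7, a triple bond drawn between C7 and N5, a formal positive charge on N5 and a formal negative charge on O9. `C[C:4](C)=[CH:2]C=O` has its double bond between C2 and C4. C2 carries one hydrogen and the formyl group, while C4 carries two methyl groups and no hydrogen. So the two ends of the alkene carry different groups, and the two ends of the other partner differ as well: bromine on the carbon end, nothing on the oxygen end.

That gives a fork. Two bonds form on either route, and the new ring has five atoms: C7, N5, O9, C2 and C4. What differs is which end meets which. One route joins C7 to C2 and O9 to C4: `Br[C:7]#[N+:5][O-:9].C[C:4](C)=[CH:2]C=O>>C[C:4]1(C)[O:9][N:5]=[C:7](Br)[C@H:2]1C=O`. I'll call it the formyl-bearing carbon at carbon path. Its product, `C[C:4]1(C)[O:9][N:5]=[C:7](Br)[C@H:2]1C=O`, has the carbon with the two methyl groups bonded to the ring oxygen. The other route joins C7 to C4 and O9 to C2: `Br[C:7]#[N+:5][O-:9].C[C:4](C)=[CH:2]C=O>>C[C:4]1(C)[C:7](Br)=[N:5][O:9][C@H:2]1C=O`. This is the formyl-bearing carbon at oxygen path, and its product is `C[C:4]1(C)[C:7](Br)=[N:5][O:9][C@H:2]1C=O`. On both routes C2-C4 drops to a single bond and C7-N5 drops from a triple to a double bond.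

From the structures alone, the forecaster reasoned that two effects would pull against each other. The forecaster argued that the formyl group should put the largest coefficient of the accepting orbital on C4. It mistook C7 for the nucleophilic end, which in a nitrile oxide is the oxygen, and reasoned from this that orbital matching alone would send C7 to C4. The forecaster thought that C4 with its two methyl groups would be a costly partner for C7 with its bromine. The forecaster judged that the small O9 would tolerate that carbon much better. The forecaster expected that this second effect would override the first, and that the formyl-bearing carbon at carbon path would have the lower barrier. The forecaster guessed a size for the gap between the two barriers.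

What follows is electronic energy at ωB97M-V/def2-TZVP on geometries from B3LYP-D3(BJ)/def2-SVP in the gas phase wherever nothing else is named, with each barrier counted from the separated molecules. On the barriers: the blind forecast that the formyl-bearing carbon at carbon path would have the lower barrier holds: the barrier in electronic energy above the separated molecules at ωB97M-V/def2-TZVP//B3LYP-D3(BJ)/def2-SVP in the gas phase on the formyl-bearing carbon at carbon path, 9.8 kcal/mol, is lower than that on the formyl-bearing carbon at oxygen path, 11.5 kcal/mol. The blind forecast of 2.5 kcal/mol for the gap by which the formyl-bearing carbon at carbon path would lie below the other, both barriers taken in electronic energy above the separated molecules at ωB97M-V/def2-TZVP//B3LYP-D3(BJ)/def2-SVP in the gas phase, came out 0.8 kcal/mol too large, which counts as a hit. Stated as one number, the barrier in electronic energy above the separated molecules at ωB97M-V/def2-TZVP//B3LYP-D3(BJ)/def2-SVP in the gas phase of the formyl-bearing carbon at carbon path lies 1.7 kcal/mol below that of the formyl-bearing carbon at oxygen path. The formyl-bearing carbon at carbon path is favoured over the formyl-bearing carbon at oxygen path, of the paths computed.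

Each route ends in its own ring, and the reaction energy in electronic energy between the separate, relaxed molecules of the two sides at ωB97M-V/def2-TZVP//B3LYP-D3(BJ)/def2-SVP in the gas phase on the formyl-bearing carbon at carbon path, -55.3 kcal/mol, is lower than that on the formyl-bearing carbon at oxygen path, -53.5 kcal/mol.

Back to the saddle points, which on both routes have the reacting atoms in a ring of five atoms and the formyl group s-cis to the reacting C2-C4 double bond. Bond orders are Wiberg bond orders in the IAO basis and charges are IAO charges, at B3LYP-D3(BJ)/def2-SVP. The transition state is early in both paths. Now the two new bonds at each saddle point. C7-C2 has made 24% of its change in bond order at the transition state of the formyl-bearing carbon at carbon path, and O9-C4 has made 23% of its change in bond order. C7-C2 and O9-C4 are about equally far along at the transition state of the formyl-bearing carbon at carbon path. Turning to the other orientation, C7-C4 has made 30% of its change in bond order at the transition state of the formyl-bearing carbon at oxygen path, and O9-C2 has made 19% of its change in bond order.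

Charges on the reacting atoms make the next comparison. At the carbon end of the bromine partner, the charge on C7 at the transition state of the formyl-bearing carbon at oxygen path, -0.12 e, and that at the transition state of the formyl-bearing carbon at carbon path, -0.12 e, are about the same. For its oxygen end, the charge on O9 at the transition state of the formyl-bearing carbon at carbon path, -0.31 e, is more negative than that at the transition state of the formyl-bearing carbon at oxygen path, -0.28 e. On the two alkene carbons the calculation has C2 with a charge of -0.23 e at the transition state of the formyl-bearing carbon at carbon path and C4 with a charge of 0.13 e. The same two atoms on the other route come to C2 with a charge of -0.18 e at the transition state of the formyl-bearing carbon at oxygen path and C4 with a charge of 0.07 e.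

One last line for these notes, from the functional behind the geometries: the barrier in electronic energy above the separated molecules at B3LYP-D3(BJ)/def2-SVP in the gas phase on the formyl-bearing carbon at oxygen path, 6.2 kcal/mol, and that on the formyl-bearing carbon at carbon path, 5.5 kcal/mol, are about the same.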